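How high is the barrier of the step `[CH3:7][OH:9].C[C@H](C1OCCO1)[CH:5]=[O:1]>>[CH2:7]=[O:9].C[C@H](C1OCCO1)[CH2:5][OH:1]`, how long are its changing bonds at the transition state, and what does that transition state look like?

The forecaster could see the structures, the bonds that change, the level, the medium and the question; it could see no number of the calculation. As drawn, from left to right, this step is an uncatalysed transfer of two hydrogens from an alcohol to a carbonyl group. Partner A is `[CH3:7][OH:9]`, which bears H7, C7, H9 and O9, and partner B is `C[C@@H]([CH:5]=[O:1])C1OCCO1`, which bears O1 and C5.

The drawing settles the atoms. C7 carries H7 and is joined to O9, which carries H9. C5 carries O1 as a carbonyl group, and C5 is attached to a carbon that bears a methyl group and a dioxolane ring. H7 moves from C7 to C5, and H9 moves from O9 to O1. So H7-C5 and H9-O1 form, and H7-C7 and O9-H9 break. C7-O9 rises to a double bond, and C5-O1 drops to a single bond.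

From these structures the forecaster reasoned that the hydrogen on C7 would move as a hydride and H9 as a proton. The forecaster judged that the hydride would have to leave a neutral carbon because no metal or acid assists. It reasoned that this double shift would be intrinsically costly. The forecaster argued that the branched carbon next to C5 would stabilise the carbonyl group of partner B. It concluded that the exchange of carbonyl groups would be uphill. The forecaster inferred that the transition state should lie on the product side and be late. It pictured H7-C7 as substantially stretched and H9 as largely bound to O1. The forecaster guessed one value for the barrier, one for H7-C7 and one for H9-O1.

The calculation comes next. Unless something else is named, an energy here is an enthalpy at PBE0-D3(BJ)/def2-SVP on geometries from B3LYP-D3(BJ)/def2-SVP in the gas phase, and a barrier is counted from the separated molecules. The path has a single stage, and its transition state has a single imaginary frequency of 1473i cm-1. For the step as a whole the calculation has a reaction energy in enthalpy between the separate, relaxed molecules of the two sides at PBE0-D3(BJ)/def2-SVP//B3LYP-D3(BJ)/def2-SVP in the gas phase that comes to 0.4 kcal/mol.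

The question of the barrier starts with what the two molecules must pay to reach the transition state. Both partners have to be deformed, and both then interact. The electronic distortion energy of partner B at B3LYP-D3(BJ)/def2-SVP in the gas phase, 15.2 kcal/mol, is smaller than that of partner A, 47.0 kcal/mol. The 47.0 kcal/mol of electronic energy to distort partner A, the 15.2 kcal/mol of electronic energy to distort partner B and the electronic interaction energy of -42.8 kcal/mol between them add up to the barrier of 19.4 kcal/mol in electronic energy above the separated molecules at B3LYP-D3(BJ)/def2-SVP in the gas phase. Two pairings of frontier orbitals can be set side by side here. Between the two molecules, the gap from the HOMO of partner A to the LUMO of partner B at B3LYP-D3(BJ)/def2-SVP, 6.7 eV, is smaller than the gap from the HOMO of partner B to the LUMO of partner A at B3LYP-D3(BJ)/def2-SVP, 8.1 eV.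

The height of the barrier in enthalpy comes next. On the geometries optimised at B3LYP-D3(BJ)/def2-SVP, the saddle point's and those of the minima on both sides, the barrier in enthalpy above the separated molecules in the gas phase comes to 16.1 kcal/mol at B3LYP-D3(BJ)/def2-SVP, 22.0 kcal/mol at B3LYP-D3(BJ)/def2-TZVP, 24.0 kcal/mol at M06-2X/def2-TZVP, 18.5 kcal/mol at PBE0-D3(BJ)/def2-TZVP and 13.9 kcal/mol at PBE0-D3(BJ)/def2-SVP. The blind forecast of 43.0 kcal/mol for the barrier in enthalpy above the separated molecules at PBE0-D3(BJ)/def2-SVP//B3LYP-D3(BJ)/def2-SVP in the gas phase lies 29.1 kcal/mol over the calculated value.

The geometry is taken bond by bond, beginning with the carbon-hydrogen bond that breaks. The reactant end of the path has an H7-C7 distance of 1.11 Å at the reactant end of the path, and the transition state has an H7-C7 distance of 1.33 Å at the transition state. The forecast of 1.42 Å for H7-C7 is 0.09 Å longer than the calculated value and counts as a hit. At the receiving carbon, the transition state has an H7-C5 distance of 1.34 Å, and the product end has an H7-C5 distance of 1.11 Å at the product end of the path. The oxygen side of the ring of moving atoms comes next. The reactant end has an O9-H9 distance of 0.97 Å at the reactant end of the path, and the transition state has an O9-H9 distance of 1.20 Å at the transition state. For the new oxygen-hydrogen bond, the product end has an H9-O1 distance of 0.97 Å at the product end of the path, and the transition state has an H9-O1 distance of 1.18 Å at the transition state. The forecast of 1.12 Å for H9-O1 is 0.06 Å shorter than the calculated value and counts as a hit.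

What remains is the look of the transition state. The charges are IAO charges and the bond orders are of Wiberg's kind, in the IAO basis, at B3LYP-D3(BJ)/def2-SVP. The bond order of H7-C5 at the transition state, 0.46, and that of H9-O1, 0.45, are about the same, and the bond order of H7-C7 at the transition state, 0.47, and that of O9-H9, 0.43, are about the same. The two carbon-oxygen bonds show a bond order of 1.34 for C7-O9 at the transition state and a bond order of 1.31 for C5-O1. Between the molecules, partner A has given up 0.20 e of charge at the transition state, and partner B has taken up 0.20 e of charge at the transition state. The four forming and breaking bonds have made 50% of their change in bond order on average at the transition state. H7-C5, H9-O1, H7-C7 and O9-H9 are about equally far along at the transition state. The blind forecast that the transition state would be late does not hold: the transition state is central.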